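Question: how high is the barrier of the step `[H]/N=[C:4](\[CH:7]=[O:8])[NH:5]C.C[OH:6]>>[H]/N=[C:4](/[O:6]C)[CH:7]([OH:8])[NH:5]C`, and what does its transition state look like?

The forecaster could see the structures, the bonds that change, the level and the medium, and it could see no number of the calculation. Partner A is `[H]/N=[C:4](\[CH:7]=[O:8])[NH:5]C`, which bears C4, N5, C7 and O8, and partner B is `C[OH:6]`, which bears O6 and H6. As drawn, C4 carries the imine nitrogen, N5 and C7, and C7 carries O8 as a formyl group. In the drawn product, C4 carries the imine nitrogen and O6, while C7 carries N5 and O8, and the former H6 sits on O8. So C7-N5, O8-H6 and C4-O6 form, O6-H6 and N5-C4 break, and C7-O8 drops to a single bond.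

The forecaster reasoned that N5 would have to give up its conjugation with C4 and that C7 would have to pyramidalize to receive it. It thought that O6 would be a weak nucleophile without assistance. It also thought that C4 would be a poor electrophile because the imine nitrogen and the methylamino group would donate into it, but was mistaken about the imine nitrogen, which withdraws electron density from C4. It concluded that each of these costs would add to the barrier. The forecaster reasoned that N5 would be caught midway between the two carbons and still partly bonded to C4. It assumed that O6-H6 would be moderately elongated and that the handover of H6 to O8 would still lie mainly in the future. It judged that bond making and bond breaking among the heavy atoms would be roughly balanced, and that the transition state would sit centrally on the path.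

Turning to the calculation, what follows is electronic energy at ωB97M-V/def2-TZVP on geometries from B3LYP-D3(BJ)/def2-SVP in the gas phase wherever nothing else is named, with each barrier counted from the complex of the two partners. With the saddle point and the minima on both sides kept as optimised at B3LYP-D3(BJ)/def2-SVP, the barrier in electronic energy above the complex of the two partners in the gas phase comes to 61.9 kcal/mol at B3LYP-D3(BJ)/def2-SVP, 61.4 kcal/mol at M06-2X/def2-TZVP and 62.3 kcal/mol at ωB97M-V/def2-TZVP. The blind forecast of 50.0 kcal/mol for the barrier in electronic energy above the complex of the two partners at ωB97M-V/def2-TZVP//B3LYP-D3(BJ)/def2-SVP in the gas phase was 12.3 kcal/mol too low.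

The two ends of the path are separated by a reaction energy of -1.6 kcal/mol in electronic energy between the minima at the two ends of the path at ωB97M-V/def2-TZVP//B3LYP-D3(BJ)/def2-SVP in the gas phase. The cost of deforming the two molecules comes next: the electronic distortion energy of partner A at B3LYP-D3(BJ)/def2-SVP in the gas phase, 72.0 kcal/mol, is smaller than that of partner B, 75.6 kcal/mol. The deformed partners then meet with an electronic interaction energy of -99.2 kcal/mol between the two distorted partners at the transition state at B3LYP-D3(BJ)/def2-SVP in the gas phase. For the frontier orbitals of the two partners, the gap from the HOMO of partner B to the LUMO of partner A at B3LYP-D3(BJ)/def2-SVP, 5.2 eV, is smaller than the gap from the HOMO of partner A to the LUMO of partner B at B3LYP-D3(BJ)/def2-SVP, 7.9 eV.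

In the calculation the reacting atoms form a ring of six atoms at the transition state. The bond between the alcohol oxygen and its proton is described by O6-H6 measuring 0.97 Å at the reactant end of the path and O6-H6 measuring 1.54 Å at the transition state. On this bond, the forecast of 1.15 Å for O6-H6 was 0.39 Å too short. The carbon-nitrogen bond that breaks is described by N5-C4 measuring 1.35 Å at the reactant end of the path and N5-C4 measuring 1.50 Å at the transition state. The forecast of 1.95 Å for N5-C4 was 0.45 Å too long. The three forming bonds show C7-N5 measuring 1.67 Å, O8-H6 measuring 1.03 Å and C4-O6 measuring 1.86 Å.

How far has each bond come? Here the charges are IAO charges and the bond orders are of Wiberg's kind, in the IAO basis, at B3LYP-D3(BJ)/def2-SVP. On the forming side, C7-N5 has made 67% of its change in bond order at the transition state, O8-H6 has made 76% of its change in bond order and C4-O6 has made 39% of its change in bond order. On the breaking side, O6-H6 has made 77% of its change in bond order and N5-C4 has made 36% of its change in bond order. Along the path O6-H6 changes before N5-C4. For the two breaking bonds, the bond order of N5-C4 at the transition state, 0.81, is larger than that of O6-H6, 0.21. The carbonyl of partner A shows a C7-O8 bond order of 1.22 at the transition state. Across the whole set, the several forming and breaking bonds have made 59% of their change in bond order on average, and the calculation adds a synchronicity of 0.82 at the transition state. The blind forecast that the transition state would be central holds: the transition state is central.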